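Which bonds have to be made and broken in `C[C:7](N)([NH2:1])[CH2:2][CH:5]=[CH2:8]>>[H]/[N:1]=[C:7](\C)N.[CH3:8][CH:5]=[CH2:2]`, and how high is the barrier of this step?

The steps classed with this one are steps that start from one molecule, taken from two public data sets and computed anew; they share one pattern of bonds with it: a carbon-hydrogen bond forms, a carbon-carbon bond breaks, a hydrogen-nitrogen bond breaks, a carbon-carbon single bond becomes a double bond, a carbon-nitrogen single bond becomes a double bond and a carbon-carbon double bond becomes a single bond. Membership goes by the changing bonds and by which of them share an atom, not by what else the molecule bears; the largest member has 10 non-hydrogen atoms.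

C8-H1 has to form, and N1-H1 and C7-C2 have to break. C7-N1 rises to a double bond, C5-C2 rises to a double bond, and C8-C5 drops to a single bond. The reactant is a geminal diamine built around a quaternary carbon, C7. This carbon bears a methyl group, a second amino group with no label, the amino nitrogen N1 and the methylene carbon C2, and it holds no hydrogen. N1 carries two hydrogens, and H1 is one of them. C2 is the inner end of an allyl group: it is joined to the methine carbon C5, which holds one hydrogen, and C5 is double-bonded to the terminal methylene carbon C8, which carries two hydrogens. H1 is the hydrogen that changes partner, from N1 to C8. At the saddle point, H1, N1, C7, C2, C5 and C8 form a ring of six atoms. The one molecule ends as two: acetamidine, with N1 now an imine nitrogen bearing one hydrogen, and propene, with C8 now a methyl carbon and C2 its new methylene end.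

B3LYP-D3(BJ)/def2-SVP for energies, geometries and harmonic frequencies alike, an ideal gas at 298.15 K and 1 atm; in this class one molecule passes through the saddle point, and barriers count from the minimum at the reactant end of the path. To reach a free energy of activation the electronic barrier is corrected for zero-point energy, for thermal enthalpy and, through minus the temperature times its change, for entropy. This step has an electronic barrier of 33.1 kcal/mol; in free energy it stands at 29.8 kcal/mol: a correction of -3.3 kcal/mol. -4.2 kcal/mol is the median correction over 44 of the class's steps, and -5.0 kcal/mol to -2.7 kcal/mol holds four in five of them; the step told here lies inside that range. With only the electronic barrier of a further step in hand: take off 4.2 kcal/mol, keep 1.5 kcal/mol as margin; at least four of five counted steps lay inside. Checked on this step itself: 28.9 kcal/mol from the rule, 29.8 kcal/mol from the calculation, a distance of 0.9 kcal/mol, inside the margin. With the geometries unchanged, a better level, ωB97M-V/def2-TZVP, gives this step an electronic barrier of 44.1 kcal/mol.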